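`COC[c:1]1nc[cH:3][n:4][n:7]1.CC(C)(F)[C:9]#[CH:8]`

C1-C8 and C3-C9 have to form, and C1-N7 and N4-C3 have to break, in the step we have on the board: `COC[c:1]1nc[cH:3][n:4][n:7]1.CC(C)(F)[C:9]#[CH:8]>>COC[c:1]1nc[cH:3][c:9](C(C)(C)F)[cH:8]1.[N:4]#[N:7]`. Let us read it slowly. On the left stands a six-membered ring, `COC[c:1]1nc[cH:3][n:4][n:7]1`. C1 carries the methoxymethyl group and C3 carries a hydrogen, while N4 and N7 are bonded to each other and link C3 to C1. Its partner, `[CH:8]#[C:9]C(C)(C)F`, is a terminal alkyne: C8 carries the hydrogen, and C9 carries the carbon with the two methyl groups and the fluorine. On the right, C8 is bonded to C1 and C9 to C3, so a new six-membered ring has closed, `COCc1cc(C(C)(C)F)ccn1`. N4 and N7 have left as `N#N`.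

The saddle point and the minima on both sides were optimised at B3LYP-D3(BJ)/def2-SVP in gas phase, and every other level we take up is a single point on those structures. The step drawn here, read from left to right, is a Diels-Alder reaction of a triazine or pyridazine with an alkyne in which dinitrogen leaves in the same kinetic step. From the saddle point the path followed at this level leads down to the aromatic ring and dinitrogen; at the bicyclic adduct's geometry, far below the saddle point, it crosses a nearly flat shelf, falling only a little, without stopping at a minimum: on this path cycloaddition and loss of dinitrogen are one step.

Now our questions. How high is the saddle point, and how far does that number differ from level to level? What does the step as a whole come to at each of them? Unless the sentence names something else, read every energy as electronic energy at B3LYP-D3(BJ)/def2-SVP in the gas phase and every barrier as measured from the separated molecules.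

We begin at the level of the optimisation, where the calculation finds a 12.8 kcal/mol barrier at B3LYP-D3(BJ)/def2-SVP in the gas phase, in electronic energy, above the separated molecules. For the step as a whole we have a reaction energy of -104.3 kcal/mol at B3LYP-D3(BJ)/def2-SVP in the gas phase, in electronic energy, between the separate, relaxed molecules of the two sides.

Let us keep that functional and change the basis set. What does the saddle point cost now? On those geometries we get a 12.3 kcal/mol barrier at B3LYP-D3(BJ)/6-31G(d)//B3LYP-D3(BJ)/def2-SVP in the gas phase, in electronic energy, above the separated molecules. Across the whole step stands a reaction energy of -104.3 kcal/mol at B3LYP-D3(BJ)/6-31G(d)//B3LYP-D3(BJ)/def2-SVP in the gas phase, in electronic energy, between the separate, relaxed molecules of the two sides. Set against B3LYP-D3(BJ)/def2-SVP, B3LYP-D3(BJ)/6-31G(d)//B3LYP-D3(BJ)/def2-SVP moves the barrier, counted from the separated molecules, by 0.5 kcal/mol: the two values count as about the same; both barriers are in electronic energy in the gas phase.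

Next we hold on to that basis set and write a different functional on the board. Here we get a 13.3 kcal/mol barrier at M06-2X/6-31G(d)//B3LYP-D3(BJ)/def2-SVP in the gas phase, in electronic energy, above the separated molecules. The step as a whole comes to a reaction energy of -106.8 kcal/mol at M06-2X/6-31G(d)//B3LYP-D3(BJ)/def2-SVP in the gas phase, in electronic energy, between the separate, relaxed molecules of the two sides. Set against B3LYP-D3(BJ)/def2-SVP, M06-2X/6-31G(d)//B3LYP-D3(BJ)/def2-SVP moves the barrier, counted from the separated molecules, by 0.5 kcal/mol: the two values count as about the same; both barriers are in electronic energy in the gas phase.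

That functional stays with us while the basis set changes once more. What do we have at the saddle point now? On the same geometries there stands an 18.2 kcal/mol barrier at M06-2X/def2-TZVP//B3LYP-D3(BJ)/def2-SVP in the gas phase, in electronic energy, above the separated molecules. For the full step there is a reaction energy of -104.8 kcal/mol at M06-2X/def2-TZVP//B3LYP-D3(BJ)/def2-SVP in the gas phase, in electronic energy, between the separate, relaxed molecules of the two sides. Set against B3LYP-D3(BJ)/def2-SVP, M06-2X/def2-TZVP//B3LYP-D3(BJ)/def2-SVP raises the barrier, counted from the separated molecules, by 5.4 kcal/mol; both barriers are in electronic energy in the gas phase.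

Two other functionals remain, each on the basis set of the optimisation. With the first of them the saddle point stands at a 9.3 kcal/mol barrier at PBE0-D3(BJ)/def2-SVP//B3LYP-D3(BJ)/def2-SVP in the gas phase, in electronic energy, above the separated molecules. Left and right are separated by a reaction energy of -106.5 kcal/mol at PBE0-D3(BJ)/def2-SVP//B3LYP-D3(BJ)/def2-SVP in the gas phase, in electronic energy, between the separate, relaxed molecules of the two sides. Set against B3LYP-D3(BJ)/def2-SVP, PBE0-D3(BJ)/def2-SVP//B3LYP-D3(BJ)/def2-SVP lowers the barrier, counted from the separated molecules, by 3.5 kcal/mol; both barriers are in electronic energy in the gas phase.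

And the last one on our list? On those geometries it brings a 15.9 kcal/mol barrier at ωB97X-D/def2-SVP//B3LYP-D3(BJ)/def2-SVP in the gas phase, in electronic energy, above the separated molecules. The full step comes out with a reaction energy of -107.1 kcal/mol at ωB97X-D/def2-SVP//B3LYP-D3(BJ)/def2-SVP in the gas phase, in electronic energy, between the separate, relaxed molecules of the two sides. Set against B3LYP-D3(BJ)/def2-SVP, ωB97X-D/def2-SVP//B3LYP-D3(BJ)/def2-SVP raises the barrier, counted from the separated molecules, by 3.1 kcal/mol; both barriers are in electronic energy in the gas phase.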